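In the reactant `Clc1cccc([C@@H:7]([CH:3]=[CH2:6])[O:2][C:4](C(Cl)(Cl)Cl)=[NH:9])c1`, C7 carries a hydrogen, a phenyl ring with a chlorine meta to the point of attachment, a vinyl group built from C3 and C6, and the oxygen O2. That oxygen links C7 to C4, which bears a trichloromethyl group and a double bond to N9, and N9 carries one hydrogen. The product is `Clc1cccc(/[CH:7]=[CH:3]/[CH2:6][NH:9][C:4](C(Cl)(Cl)Cl)=[O:2])c1`. The step drawn here, read from left to right, is a [3,3]-sigmatropic rearrangement of an allylic imidate to an amide (the Overman type).

The reactant is an imidate with a stereocentre at C7, and its reacting atoms make up the open chain N9, C4, O2, C7, C3, C6. The two ends of that chain, N9 and C6, are joined in the product: N9-C6 is the new bond. The link between the oxygen and the allylic carbon is gone on the product side: O2-C7 breaks. Around the imidate carbon, C4-O2 rises to a double bond and N9-C4 drops to a single bond. Along the allyl unit, C7-C3 rises to a double bond and C3-C6 drops to a single bond. The product is an amide in which N9 carries one hydrogen and is bonded to C4 and to C6, and C4 bears the oxygen O2 as a carbonyl oxygen. C6, the methylene end of a vinyl group in the reactant, is a methylene bonded to N9 and C3 in the product. C7 now carries the aryl ring and one hydrogen, its stereocentre is gone, and the double bond to C3 is drawn trans.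

One set of geometries, optimised at B3LYP-D3(BJ)/def2-SVP, serves both levels; reaction energies are differences between the reactant and the product, each at its lowest located minimum; the comparison is of electronic energies in the gas phase. This step's reaction energy is -23.9 kcal/mol at B3LYP-D3(BJ)/def2-SVP and -18.9 kcal/mol at ωB97M-V/def2-TZVP: a shift of +5.0 kcal/mol. For this class (279 counted steps), the same change of level shifts the reaction energy by +2.6 kcal/mol in the median, by +0.6 kcal/mol to +4.7 kcal/mol in eight of ten; this step is among those counted and lies over that span. For a further step of this class, the reaction energy at ωB97M-V/def2-TZVP is estimated as the one at B3LYP-D3(BJ)/def2-SVP plus 2.6 kcal/mol, usually to within 2.1 kcal/mol, as far as that span reaches from the median; the margin tells how well the one level can stand in for the other in this class, not how accurate either is. On this step: -23.9 kcal/mol plus 2.6 kcal/mol gives -21.3 kcal/mol; the value computed at ωB97M-V/def2-TZVP is -18.9 kcal/mol, a gap of 2.4 kcal/mol, outside the margin.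

How often such an estimate holds was counted on some computed cases of the class; for further cases it may hold less often.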